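In `Clc1ccccc1-c1cccc[n:8]1.[CH2:4]1[O:5][O:3]1>>Clc1ccccc1-c1cccc[n+:8]1[O-:5].[CH2:4]=[O:3]`, N8-O5 has to form, while O5-O3 and O5-C4 have to break. Both of the bonds that break belong to the three-membered ring of `[CH2:4]1[O:5][O:3]1`, and they are the two ring bonds at O5. O5 thus leaves the ring and ends up bonded to N8 alone. O3-C4 remains and rises to a double bond, giving `C=O`. In `[O-:5][n+:8]1ccccc1-c1ccccc1Cl`, N8 carries a formal plus charge and O5 a formal minus charge. The chlorine-bearing ring is drawn alike on both sides.

As drawn, from left to right, this step is an oxidation of a pyridine at nitrogen to its N-oxide by a dioxirane.

A careful reader asks what any energy for this step rests on. The saddle point and the minima on both sides were optimised at B3LYP-D3(BJ)/def2-SVP, the geometry's own level. The energies at ωB97X-D/def2-SVP and ωB97X-D/def2-TZVP are single points on those structures. What does a change of level do to the barrier of this one saddle point? How high does that barrier stand at each level? And what becomes of the reaction energy?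

Unless something else is named, barriers are counted from the separated molecules and given in electronic energy, in the gas phase, at B3LYP-D3(BJ)/def2-SVP.

Begin with the level whose name carries the same basis set as the geometry's own level. Set against B3LYP-D3(BJ)/def2-SVP, ωB97X-D/def2-SVP//B3LYP-D3(BJ)/def2-SVP raises the barrier, counted from the separated molecules, by 9.0 kcal/mol; both barriers are in electronic energy in the gas phase. What about the remaining level, whose name carries the other basis set? Set against B3LYP-D3(BJ)/def2-SVP, ωB97X-D/def2-TZVP//B3LYP-D3(BJ)/def2-SVP raises the barrier, counted from the separated molecules, by 9.9 kcal/mol; both barriers are in electronic energy in the gas phase.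

Those are differences, and a sceptic also wants the barriers themselves, level by level. The geometry's own level gives a barrier of 8.4 kcal/mol above the separated molecules, in electronic energy at B3LYP-D3(BJ)/def2-SVP in the gas phase. The next level in the same order yields a barrier of 17.4 kcal/mol above the separated molecules, in electronic energy at ωB97X-D/def2-SVP//B3LYP-D3(BJ)/def2-SVP in the gas phase. The last of the three arrives at a barrier of 18.3 kcal/mol above the separated molecules, in electronic energy at ωB97X-D/def2-TZVP//B3LYP-D3(BJ)/def2-SVP in the gas phase.

The two ends of the step still need their own numbers, taken in the same order. The calculation puts the step at a reaction energy of -33.2 kcal/mol between the separate, relaxed molecules of the two sides, in electronic energy at B3LYP-D3(BJ)/def2-SVP in the gas phase. The second level brings a reaction energy of -30.6 kcal/mol between the separate, relaxed molecules of the two sides, in electronic energy at ωB97X-D/def2-SVP//B3LYP-D3(BJ)/def2-SVP in the gas phase. The third level brings a reaction energy of -28.4 kcal/mol between the separate, relaxed molecules of the two sides, in electronic energy at ωB97X-D/def2-TZVP//B3LYP-D3(BJ)/def2-SVP in the gas phase.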